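Read from the drawing, `CC(C)/[CH:1]=[S+:6]/[O-:8].CCO[C:9](C)=[CH2:4]>>CCO[C@:9]1(C)[C@H:1](C(C)C)[S:6][O:8][CH2:4]1` places an isopropyl group and a hydrogen on C1 of the sulfine, and a methyl group and an ethoxy group on C9 of the alkene. The step drawn here, read from left to right, is a 1,3-dipolar cycloaddition of a sulfine (a thiocarbonyl oxide) to an alkene.

In `CC(C)/[CH:1]=[S+:6]/[O-:8]`, C1 is doubly bonded to S6. S6 bears the formal positive charge and is singly bonded to O8, a terminal oxygen that bears the formal negative charge. The three atoms C1, S6 and O8 form the chain of the dipole, with carbon at one end and oxygen at the other. In `[CH2:4]=[C:9](C)OCC`, C9 is doubly bonded to C4, and the ethoxy oxygen and the methyl group both stand on C9. C4 is a methylene end, carrying two hydrogens and no other substituent.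

The drawing pairs the ends of the two molecules in one particular way: the carbon end of the sulfine meets the substituted alkene carbon, and the oxygen end meets the methylene end. Two bonds form in this step, C1-C9 and O8-C4. C1-S6 drops to a single bond, and C9-C4 drops to a single bond. S6-O8 is drawn as a single bond on both sides of the arrow.

The product, `CCO[C@@:9]1(C)[CH2:4][O:8][S:6][C@H:1]1C(C)C`, holds a new five-membered ring made up of C1, S6, O8, C4 and C9, and it carries no formal charges. C1 keeps its hydrogen and isopropyl group, and C9 keeps its ethoxy and methyl groups. Both carbons are drawn as stereocentres with a defined configuration.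

Electronic energies in the gas phase, barriers from the separated molecules; both levels on geometries from B3LYP-D3(BJ)/def2-SVP. The path computed for this step runs through the exo saddle point. Endo and exo go by the alkene's methyl group here, and not by its ether group. This step's barrier reads 28.9 kcal/mol at B3LYP/def2-SVP and 16.8 kcal/mol at B3LYP-D3(BJ)/def2-SVP, a move by -12.1 kcal/mol. The 423 steps of its class computed alike show -10.3 kcal/mol in the median for that change, eight of ten between -12.4 kcal/mol and -8.1 kcal/mol: this step lies inside that span. A next step of this class computed alike: its barrier at B3LYP/def2-SVP plus the class's median, give or take 2.2 kcal/mol, is what to expect at B3LYP-D3(BJ)/def2-SVP: it held in eight of ten or more of these steps. Held against this step: the sum, 18.6 kcal/mol, lies 1.8 kcal/mol from the barrier at B3LYP-D3(BJ)/def2-SVP, 16.8 kcal/mol: inside the allowance. The def2-SVP basis is too small for the bonds of oxidised sulfur. On the same geometries the more reliable ωB97M-V/def2-TZVP gives this step a barrier of 30.5 kcal/mol.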